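I start with the drawing: `FC(F)(F)c1ccc([N:5]=[N+:7]=[N-:1])cc1.c1cc([C:6]#[CH:3])co1>>FC(F)(F)c1ccc(-[n:5]2[n:7][n:1][cH:3][c:6]2-c2ccoc2)cc1`. N5 carries the benzene ring, and the trifluoromethyl group stands para to N5 on that ring. N7 stands between N5 and N1. N1 is the end of the azide and carries no substituent. On the alkyne, C6 carries the furan ring and C3 carries a hydrogen.

As drawn, from left to right, this step is a 1,3-dipolar cycloaddition of an azide to an alkyne.

Two bonds form: N5-C6 and N1-C3. The product has a five-membered ring of N5, N7, N1, C3 and C6. The benzene ring and the furan ring end up on neighbouring ring atoms.

I have one saddle point to think about, with one set of geometries. The saddle point and the minima on both sides were optimised at B3LYP-D3(BJ)/def2-SVP. Every other level here is a single point on those geometries. Two questions stay open. What does going from the geometry's own level to each other level do to the barrier? And how high is the barrier at each level?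

I need the convention before any energy. The level is B3LYP-D3(BJ)/def2-SVP in the gas phase, the energies are given in electronic energy and a barrier is counted from the separated molecules, unless something else is named.

I take the shifts now, one level at a time. I begin with the dispersion term alone. At B3LYP-D3(BJ)/def2-SVP, in electronic energy, the D3(BJ) dispersion term lowers the barrier, counted from the separated molecules, by 7.8 kcal/mol. Next I change both functional and basis set. Set against B3LYP-D3(BJ)/def2-SVP, M06-2X/6-311+G(d,p)//B3LYP-D3(BJ)/def2-SVP raises the barrier, counted from the separated molecules, by 6.5 kcal/mol; both barriers are in electronic energy in the gas phase. The last level changes both again. Set against B3LYP-D3(BJ)/def2-SVP, ωB97X-D/def2-TZVP//B3LYP-D3(BJ)/def2-SVP raises the barrier, counted from the separated molecules, by 7.9 kcal/mol; both barriers are in electronic energy in the gas phase.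

Now the barriers themselves, in the same order. I begin at the geometry's own level, with a barrier of 12.8 kcal/mol at B3LYP-D3(BJ)/def2-SVP in the gas phase, in electronic energy, above the separated molecules. Next in line stands a barrier of 20.6 kcal/mol at B3LYP/def2-SVP//B3LYP-D3(BJ)/def2-SVP in the gas phase, in electronic energy, above the separated molecules. After that I write down a barrier of 19.3 kcal/mol at M06-2X/6-311+G(d,p)//B3LYP-D3(BJ)/def2-SVP in the gas phase, in electronic energy, above the separated molecules. The last of the four is a barrier of 20.7 kcal/mol at ωB97X-D/def2-TZVP//B3LYP-D3(BJ)/def2-SVP in the gas phase, in electronic energy, above the separated molecules.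

The other end of the step remains. How much energy separates the two sides at these levels? Again I start at the geometry's own level, with a -69.1 kcal/mol reaction energy at B3LYP-D3(BJ)/def2-SVP in the gas phase, in electronic energy, between the separate, relaxed molecules of the two sides. The same two sides carry a -60.9 kcal/mol reaction energy at B3LYP/def2-SVP//B3LYP-D3(BJ)/def2-SVP in the gas phase, in electronic energy, between the separate, relaxed molecules of the two sides. Next I note a -69.4 kcal/mol reaction energy at M06-2X/6-311+G(d,p)//B3LYP-D3(BJ)/def2-SVP in the gas phase, in electronic energy, between the separate, relaxed molecules of the two sides. I close with a -69.2 kcal/mol reaction energy at ωB97X-D/def2-TZVP//B3LYP-D3(BJ)/def2-SVP in the gas phase, in electronic energy, between the separate, relaxed molecules of the two sides.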